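Trust nothing yet; read the drawing. `O=[N+]([O-])c1ccc([S-:5])cc1.C1CC[CH:1]([Br:7])C1>>O=[N+]([O-])c1ccc([S:5][CH:1]2CCCC2)cc1.[Br-:7]` On the left stand two partners. The anion carries its formal negative charge on S5, and S5 is bonded to a benzene ring with a nitro group para to it. That ring has six carbon atoms, and the drawing shows the same ring and the same nitro group on both sides of the arrow. The other partner is an alkyl bromide built on a saturated five-membered carbon ring. C1 is a member of that ring and bears Br7 and one hydrogen. The two ring neighbours of C1 are methylene groups. On the right, S5 carries no formal charge and is bonded to the benzene ring and to C1, while Br7 stands alone as an anion.

The step drawn here, read from left to right, is a bimolecular nucleophilic substitution of an alkyl halide by an anion.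

Two bonds change: S5-C1 forms, and C1-Br7 breaks. Any number needs its terms stated. The level is B3LYP-D3(BJ)/ma-def2-SVP (with p functions on hydrogen) in a conductor-like polarizable continuum model of acetonitrile and the energies are given in electronic energy, unless something else is named; a barrier is counted from the complex of the two partners; the geometries were optimised in that medium too. The charges are IAO charges and the bond orders are of Wiberg's kind, in the IAO basis.

How far apart are S5 and C1, how far apart are C1 and Br7, and what bond order does each pair have on the climb? In the calculation, at 25% of the stretch of the path in which the bonds change the electronic energy at B3LYP-D3(BJ)/ma-def2-SVP (with p functions on hydrogen) in a conductor-like polarizable continuum model of acetonitrile is 13.6 kcal/mol above the complex of the two partners, with S5-C1 at 3.09 Å (bond order 0.08), C1-Br7 at 2.51 Å (0.57).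

And the saddle point itself: where on the path does it lie? On the computed path, the transition state comes at 39% of the stretch of the path in which the bonds change. How high does it stand? The calculation gives a 15.2 kcal/mol barrier in electronic energy above the complex of the two partners at B3LYP-D3(BJ)/ma-def2-SVP (with p functions on hydrogen) in a conductor-like polarizable continuum model of acetonitrile, with a 19.7 kcal/mol barrier in electronic energy above the complex of the two partners at ωB97M-V/def2-TZVP//B3LYP-D3(BJ)/ma-def2-SVP (with p functions on hydrogen) in a conductor-like polarizable continuum model of acetonitrile beside it.

A sceptic turns to the bonds next. Do S5-C1 and C1-Br7 change together or one after the other? Along the path S5-C1 lags behind C1-Br7. Where does each of the two reach its halfway mark? C1-Br7 is half changed at 33% of the stretch of the path in which the bonds change, and S5-C1 is half changed at 59% of that stretch. How far have the bond changes come at the transition state? Judged by how far the bond changes have come at the transition state, 41% on average (under 40% early, over 60% late), the transition state is central; the per cent of the stretch says where it lies on the way, which is another measure. The path has a single stage.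

What do S5-C1 and C1-Br7 look like on the far side of the saddle point? According to the calculation, at 50% of the stretch of the path in which the bonds change the electronic energy at B3LYP-D3(BJ)/ma-def2-SVP (with p functions on hydrogen) in a conductor-like polarizable continuum model of acetonitrile is 14.1 kcal/mol above the complex of the two partners, with S5-C1 at 2.73 Å (bond order 0.36), C1-Br7 at 2.84 Å (0.20).

Note that the point at 50% of that stretch is not the path's end: its energy stands 32.6 kcal/mol above the minimum at the product end of the path. The calculation finds a reaction energy in electronic energy between the minima at the two ends of the path at B3LYP-D3(BJ)/ma-def2-SVP (with p functions on hydrogen) in a conductor-like polarizable continuum model of acetonitrile that comes to -18.5 kcal/mol.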